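What happens to the bonds in `COC(=O)[C:5]1=[C:2](c2ncco2)[N:3](C)[C:7](=[O:9])[C:8]1=[O:6]>>COC(=O)[C:5](/[C:2](c1ncco1)=[N:3]/C)=[C:8]=[O:6].[C-:7]#[O+:9]`, and how high is the barrier of this step?

Two bonds have to break, N3-C7 and C7-C8, and every bond to be made lies between atoms that are already joined. The step drawn here, read from left to right, is a loss of carbon monoxide from a pyrrole-2,3-dione to an imidoylketene. Start with the reactant, whose five-membered ring runs through C5, C2, N3, C7 and C8. C5 and C2 share the carbon-carbon double bond of that ring. C5 bears a methyl ester group, and C2 bears an oxazole ring, joined through the carbon that stands between its nitrogen and its oxygen. N3 bears a methyl group and is bonded to C7 as the nitrogen of an amide. C7 carries O9 as a carbonyl oxygen, and C8 carries O6 as a ketone oxygen, so the two carbonyl carbons are directly bonded.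

Breaking N3-C7 and C7-C8 opens the ring and takes C7 out of it with O9 attached. That fragment is carbon monoxide, `[C-:7]#[O+:9]`: C7-O9 rises to a triple bond, and C7 now bears O9 alone. The open chain that remains is `C/[N:3]=[C:2](/[C:5](=[C:8]=[O:6])C(=O)OC)c1ncco1`. In it, N3-C2 rises to a double bond, giving an imine whose nitrogen N3 bears the methyl group. C5-C2 drops to a single bond, and C8-C5 rises to a double bond. C8 now bears two double bonds, one to C5 and one to O6, and this is the ketene end of the chain.

Measured from the reactant at its lowest located minimum, the two barriers share one level, B3LYP-D3(BJ)/def2-SVP, which also gave geometries and harmonic frequencies; the gas counts as ideal, 1 atm, 298.15 K; in this class one molecule passes through the saddle point. A Gibbs free energy of activation adds to the electronic barrier the changes in zero-point energy, thermal enthalpy and, times minus the temperature, entropy. This step's barrier goes from 44.2 kcal/mol in electronic energy to 40.0 kcal/mol in free energy: by -4.2 kcal/mol. By itself the entropy term is -1.5 kcal/mol: on one molecule's way to the saddle point, translation and nearly all rotation stay as they were. 220 steps counted for the class: a median correction of -4.9 kcal/mol, four in five between -5.5 kcal/mol and -4.2 kcal/mol; this step's correction lies at the upper end of that range. The rule to carry over: electronic barrier less 4.9 kcal/mol gives the barrier in free energy, within 0.7 kcal/mol for at least four in five counted steps. Checked on this step itself: 39.3 kcal/mol from the rule, 40.0 kcal/mol from the calculation, a distance of 0.7 kcal/mol, inside the margin.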